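Bonds to make and break in `CCO[C:7](=[O:4])[CH2:1][Si:3](C)(C)C>>CCO[C:7]([O:4][Si:3](C)(C)C)=[CH2:1]`: Si3-O4 forms, Si3-C1 breaks.

As drawn, from left to right, this step is a 1,3-shift of a silyl group from carbon to oxygen.

Reactant to begin with. `CCO[C:7](=[O:4])[CH2:1][Si:3](C)(C)C` is an ethyl ester with a trimethylsilyl group on the carbon next to the carbonyl. Going through its atoms: C7 is the carbonyl carbon. It holds O4 by a double bond, and it holds the ethoxy oxygen and C1 by single bonds. C1 is a methylene carbon with two hydrogens, and its other two bonds go to C7 and Si3. Si3 carries three methyl groups, and its fourth bond is the one to C1. O4 is bonded to C7 alone, so in the reactant Si3 and O4 are linked through C1 and C7, with two atoms between them.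

Now the product. `[CH2:1]=[C:7](OCC)[O:4][Si:3](C)(C)C` is an isomer of the reactant. C1 still has its two hydrogens and is now a terminal methylene, joined to C7 by a double bond. C7 has two single bonds to oxygen, one to the ethoxy oxygen and one to O4. O4 now bridges C7 and Si3. Si3 still carries its three methyl groups, and its fourth bond goes to O4. That makes the product a ketene acetal, with an ethyl group on one oxygen and the trimethylsilyl group on the other.

Tally of the bonds that change: Si3-O4 forms. Si3-C1 breaks. C1-C7 rises to a double bond. C7-O4 drops to a single bond. The reacting atoms are four: Si3, C1, C7 and O4. The ethoxy group stands on C7 on both sides of the arrow, and its oxygen keeps both of its bonds. The three methyl groups stay on Si3 throughout. Neither side has a formal charge, and there is one molecule on each side, so no partner comes in or leaves. Question for the path: where on it does the saddle point of this step stand, and where does that put it among steps of its class?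

Counted from the minimum at the reactant end of the path, the energies are electronic, at B3LYP-D3(BJ)/def2-SVP in the gas phase; how far a bond has come is measured by the share made of its change in Wiberg bond order from end to end of the path. The step has a barrier of 40.0 kcal/mol and a reaction energy of +8.6 kcal/mol. The saddle point in numbers: Si3-O4 1.96 Å (bond order 0.41) and Si3-C1 2.34 Å (bond order 0.35). At the saddle point the two forming and breaking bonds have come 57% of their way on the mean; its class, 56 steps computed alike, has a median of 54%, with eight of ten from 52% to 55%: this step lies over the upper end of that span. Cut in two at their median reaction energy, -7.7 kcal/mol, these steps stand so: the more downhill half has its saddle points at a median of 54%, the other half at 54%: within a point of each other: in this class the two halves do not part; this step is of the less downhill half. Beside two other classes computed alike, from the most downhill on, each with its median reaction energy and the median of how far the bonds have come at its saddle points: a 1,3-dipolar cycloaddition of a nitrile sulfide to an alkyne, 357 steps: -75.0 kcal/mol, 18%; this step's class, 56 steps: -7.7 kcal/mol, 54%; a 1,5-shift of an acyl group between the two oxygens of an enol ester of a 1,3-dicarbonyl compound, 175 steps: +0.3 kcal/mol, 50%. Eight of ten or more of the steps of this step's class keep within 2 points of its median; allow for as much on a next step of the class.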